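`FC(F)(F)/[CH:9]=[CH:7]/[CH:6]=[CH2:5].O=C[C:8](Cl)=[CH2:1]`

The trifluoromethyl group sits on C9, one end of a conjugated chain of four carbons that runs through C7 and C6 to the methylene carbon C5. In the second molecule, C8 carries a chlorine atom and a formyl group, and its double bond leads to the methylene carbon C1. The reaction as drawn is `FC(F)(F)/[CH:9]=[CH:7]/[CH:6]=[CH2:5].O=C[C:8](Cl)=[CH2:1]>>O=C[C@@:8]1(Cl)[C@@H:9](C(F)(F)F)[CH:7]=[CH:6][CH2:5][CH2:1]1`. As drawn, from left to right, this step is a Diels-Alder reaction. C5-C1 and C9-C8 form, C6-C7 rises to a double bond, and C7-C9, C5-C6 and C1-C8 each drop to a single bond. At the transition state the reacting atoms form a ring of six atoms, and the arrangement is endo, with formyl as the reference group, and s-cis.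

From the structures one would expect an awkward electronic match. The forecaster reasoned that the formyl group and the chlorine should make C1-C8 a good electron-poor partner. It thought the trifluoromethyl group would deactivate the diene and weaken the orbital interaction. The forecaster also expected the new bond between the substituted carbons C9 and C8 to cost energy at the transition state. It reasoned that the barrier should stand above that of an unsubstituted diene. For the overall energy, the forecaster reasoned that trading pi bonds for sigma bonds should release a great deal of energy. It expected the quaternary C8 next to C9 to temper that release somewhat.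

How high is the barrier? Unless something else is named, barriers are counted from the separated molecules and given in electronic energy, in the gas phase, at ωB97M-V/def2-TZVP//B3LYP-D3(BJ)/def2-SVP. The calculation finds a 16.8 kcal/mol barrier above the separated molecules, in electronic energy at ωB97M-V/def2-TZVP//B3LYP-D3(BJ)/def2-SVP in the gas phase. The blind forecast of 25.0 kcal/mol for the barrier in electronic energy above the separated molecules at ωB97M-V/def2-TZVP//B3LYP-D3(BJ)/def2-SVP in the gas phase turned out 8.2 kcal/mol too high.

The next question is the zero of the count. A second starting point is the complex of the two partners. Here the same saddle point has an 18.8 kcal/mol barrier above the complex of the two partners, in electronic energy at ωB97M-V/def2-TZVP//B3LYP-D3(BJ)/def2-SVP in the gas phase. Counted from the complex of the two partners the barrier in electronic energy at B3LYP-D3(BJ)/def2-SVP in the gas phase is 4.4 kcal/mol higher than counted from the separated molecules. Keep basis-set superposition in mind: with a double-zeta basis, partners that sit close use each other's basis functions, so the complex and the saddle point both come out a few kcal/mol too low relative to the separated molecules.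

The level of theory is the other setting that can be varied. With the saddle point and the minima on both sides kept as optimised at B3LYP-D3(BJ)/def2-SVP, the barrier in electronic energy above the separated molecules in the gas phase comes to 7.8 kcal/mol at B3LYP-D3(BJ)/def2-SVP, 7.7 kcal/mol at B3LYP-D3(BJ)/6-31G(d), 13.2 kcal/mol at M06-2X/6-311+G(d,p), 15.1 kcal/mol at ωB97X-D/6-311+G(d,p) and 16.8 kcal/mol at ωB97M-V/def2-TZVP. Three shifts complete the comparison. With B3LYP-D3(BJ)/def2-SVP as the reference, B3LYP-D3(BJ)/6-31G(d)//B3LYP-D3(BJ)/def2-SVP moves the barrier, counted from the separated molecules, by no more than 0.1 kcal/mol, in electronic energy in the gas phase: the two values count as about the same. With B3LYP-D3(BJ)/def2-SVP as the reference, M06-2X/6-311+G(d,p)//B3LYP-D3(BJ)/def2-SVP gives a barrier, counted from the separated molecules, that is 5.4 kcal/mol higher, in electronic energy in the gas phase. With B3LYP-D3(BJ)/def2-SVP as the reference, ωB97X-D/6-311+G(d,p)//B3LYP-D3(BJ)/def2-SVP gives a barrier, counted from the separated molecules, that is 7.3 kcal/mol higher, in electronic energy in the gas phase.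

The step leads to the cyclic product. The path ends with a reaction energy that comes to -38.1 kcal/mol between the minima at the two ends of the path, in electronic energy at ωB97M-V/def2-TZVP//B3LYP-D3(BJ)/def2-SVP in the gas phase. Its geometry level gives a reaction energy that comes to -34.9 kcal/mol between the minima at the two ends of the path, in electronic energy at B3LYP-D3(BJ)/def2-SVP in the gas phase. The separated species give a reaction energy that comes to -45.7 kcal/mol between the separate, relaxed molecules of the two sides, in electronic energy at ωB97M-V/def2-TZVP//B3LYP-D3(BJ)/def2-SVP in the gas phase. The blind forecast of -36.0 kcal/mol for the reaction energy in electronic energy between the separate, relaxed molecules of the two sides at ωB97M-V/def2-TZVP//B3LYP-D3(BJ)/def2-SVP in the gas phase turned out 9.7 kcal/mol too high.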